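`CC(C)[C@@H:3]([CH:1]=[CH2:5])[N+:6](C)(C)[O-:9]>>CC(C)/[CH:3]=[CH:1]\[CH2:5][O:9][N:6](C)C`

`CC(C)C[C@@H:3]([CH:1]=[CH2:5])[N+:6](C)(C)[O-:9]>>CC(C)C/[CH:3]=[CH:1]\[CH2:5][O:9][N:6](C)C`

As drawn, from left to right, either reaction is a [2,3]-Meisenheimer rearrangement of an allylic amine oxide.

The one change between the two structures is the group on C3: an isopropyl group in the isopropyl member, an isobutyl group in the isobutyl member. In the isopropyl member the branching carbon is bonded to C3 itself; in the isobutyl member a methylene carbon stands between C3 and the branching carbon. The rest of the two starting materials is drawn alike. N6 carries two methyl groups, C3 and O9, with a formal plus charge on N6 and a formal minus charge on O9. C3 also carries a hydrogen and the vinyl group, in which C1 is the inner carbon and C5 the terminal methylene.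

In both reactions C5-O9 forms and C3-N6 breaks. C1-C3 rises to a double bond, and C5-C1 drops to a single bond. The changed group therefore sits on an atom that loses a bond, and it stays on C3 throughout. Each product is a neutral open-chain molecule: the dimethylamino nitrogen N6 is bonded to O9, O9 to the methylene carbon C5, and the alkene between C1 and C3 is drawn cis, with C5 on one end and the alkyl group on the other.

Each structure is the one optimised in the gas phase, with the solvent model added by a single-point calculation; the two barriers have the same kind of zero: the reactant at its lowest located minimum; a gap is called only where it is larger than 1.0 kcal/mol; electronic energy and the level B3LYP-D3(BJ)/def2-SVP apply to every barrier here. The isopropyl member comes to a barrier of 15.0 kcal/mol in the gas phase, the isobutyl member to one of 13.2 kcal/mol: the isobutyl member has the lower barrier, by 1.8 kcal/mol. In a conductor-like polarizable continuum model of acetonitrile one finds a barrier of 18.8 kcal/mol for the isopropyl member and of 18.2 kcal/mol for the isobutyl member; at 0.6 kcal/mol apart the two are too close to call. Going from the gas phase to the conductor-like model of acetonitrile, the barrier of the isopropyl member moves by +3.8 kcal/mol, that of the isobutyl member by +5.0 kcal/mol; taken as the isobutyl member's barrier less the isopropyl member's, the gap is -1.8 kcal/mol in the gas phase and -0.6 kcal/mol in the conductor-like model of acetonitrile, a move of 1.2 kcal/mol. Over 196 counted pairs, made of 103 reactions of this class, barriers move by 4.2 kcal/mol in the median, gaps by 0.8 kcal/mol, each taken without its sign; in eight of ten pairs the gap moves by 1.4 kcal/mol at most; of the 110 pairs whose gap is called in the gas phase, the order in the conductor-like model of acetonitrile is the same in 99, the reverse in none and too close to call in 11; this pair is one of those counted. For a further pair of this class, the gap in the conductor-like model of acetonitrile is estimated as the gap in the gas phase, plus or minus 1.4 kcal/mol in eight cases of ten; a single barrier is another matter: its median move, 4.2 kcal/mol, is at least twice the gap's, 0.8 kcal/mol; the 1.4 kcal/mol comes from the spread of the gaps' moves and says nothing of the error of the continuum model. For this pair the gap's move is 1.2 kcal/mol: within the 1.4 kcal/mol that covers eight cases of ten; the order of the two is called in the gas phase and too close to call in the conductor-like model of acetonitrile.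

How often such an estimate holds was counted on some computed cases of the class; for further cases it may hold less often.

The gas-phase barriers are better taken from ωB97M-V/def2-TZVP, which on the same geometries gives 25.3 kcal/mol for the isopropyl member and 24.5 kcal/mol for the isobutyl member. By those values the two barriers are too close to rank.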